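`Fc1c(F)c(F)c(/[N:4]=[CH:1]/[CH:6]=[CH:2]\[CH3:7])c(F)c1F`

One bond has to be made, H7-N4, and one has to be broken, H7-C7, as the reaction is drawn: `Fc1c(F)c(F)c(/[N:4]=[CH:1]/[CH:6]=[CH:2]\[CH3:7])c(F)c1F>>Fc1c(F)c(F)c([NH:4]/[CH:1]=[CH:6]\[CH:2]=[CH2:7])c(F)c1F`. As drawn, from left to right, this step is a [1,5] sigmatropic shift of hydrogen from a methyl group, cis to the imine carbon and facing the lone pair of nitrogen, to the nitrogen of a 1-azadiene, giving a dienamine.

Read along the chain and the rest is bookkeeping. C7 starts as a methyl carbon on C2 and ends as a methylene end, so C7-C2 rises to a double bond. C2-C6 drops to a single bond, C6-C1 rises to a double bond, and C1-N4 drops to a single bond. That leaves N4 carrying the former H7 and the fluorinated ring, and the ring itself takes no part in the bookkeeping.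

Three things are open for anyone planning to make this dienamine. What does it cost to carry H7 across from C7 to N4? Where does the product land relative to the reactant? And how far does the quoted barrier differ from one level of theory to the next?

The structures all come from one source: the saddle point and the minima on both sides were optimised at B3LYP-D3(BJ)/def2-SVP, and each other level here is a single point on those geometries. Unless the sentence names something else, read every energy as electronic energy at B3LYP-D3(BJ)/def2-SVP in the gas phase and every barrier as measured from the reactant at its lowest located minimum.

The calculation puts the cost of moving H7 at a 25.2 kcal/mol barrier in electronic energy above the reactant at its lowest located minimum at B3LYP-D3(BJ)/def2-SVP in the gas phase. For the two ends of the step it has a reaction energy of -0.4 kcal/mol in electronic energy between the reactant and the product, each at its lowest located minimum at B3LYP-D3(BJ)/def2-SVP in the gas phase.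

Now swap the basis set alone. That single point gives a 26.9 kcal/mol barrier in electronic energy above the reactant at its lowest located minimum at B3LYP-D3(BJ)/def2-TZVP//B3LYP-D3(BJ)/def2-SVP in the gas phase, and for the two ends a reaction energy of 0.0 kcal/mol in electronic energy between the reactant and the product, each at its lowest located minimum at B3LYP-D3(BJ)/def2-TZVP//B3LYP-D3(BJ)/def2-SVP in the gas phase. From B3LYP-D3(BJ)/def2-SVP to B3LYP-D3(BJ)/def2-TZVP//B3LYP-D3(BJ)/def2-SVP the barrier, counted from the reactant at its lowest located minimum, rises by 1.7 kcal/mol; both barriers are in electronic energy in the gas phase.

Next comes another functional on that same basis set. Here the calculation arrives at a 24.6 kcal/mol barrier in electronic energy above the reactant at its lowest located minimum at PBE0-D3(BJ)/def2-TZVP//B3LYP-D3(BJ)/def2-SVP in the gas phase, alongside a reaction energy of -0.2 kcal/mol in electronic energy between the reactant and the product, each at its lowest located minimum at PBE0-D3(BJ)/def2-TZVP//B3LYP-D3(BJ)/def2-SVP in the gas phase. From B3LYP-D3(BJ)/def2-SVP to PBE0-D3(BJ)/def2-TZVP//B3LYP-D3(BJ)/def2-SVP the barrier, counted from the reactant at its lowest located minimum, moves by 0.6 kcal/mol: the two values count as about the same; both barriers are in electronic energy in the gas phase.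

Back on the basis set of the geometries, we try a third functional. This single point yields a 26.8 kcal/mol barrier in electronic energy above the reactant at its lowest located minimum at ωB97X-D/def2-SVP//B3LYP-D3(BJ)/def2-SVP in the gas phase, beside a reaction energy of 0.3 kcal/mol in electronic energy between the reactant and the product, each at its lowest located minimum at ωB97X-D/def2-SVP//B3LYP-D3(BJ)/def2-SVP in the gas phase. From B3LYP-D3(BJ)/def2-SVP to ωB97X-D/def2-SVP//B3LYP-D3(BJ)/def2-SVP the barrier, counted from the reactant at its lowest located minimum, rises by 1.6 kcal/mol; both barriers are in electronic energy in the gas phase.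

The final level brings a different functional and a different basis set at once. It delivers a 29.8 kcal/mol barrier in electronic energy above the reactant at its lowest located minimum at M06-2X/6-31G(d)//B3LYP-D3(BJ)/def2-SVP in the gas phase, with a reaction energy of 3.6 kcal/mol in electronic energy between the reactant and the product, each at its lowest located minimum at M06-2X/6-31G(d)//B3LYP-D3(BJ)/def2-SVP in the gas phase. From B3LYP-D3(BJ)/def2-SVP to M06-2X/6-31G(d)//B3LYP-D3(BJ)/def2-SVP the barrier, counted from the reactant at its lowest located minimum, rises by 4.6 kcal/mol; both barriers are in electronic energy in the gas phase.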